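In `CCO[CH:7]=[C:1](C)C` the double bond joins two carbons with different substituents. C7 carries one hydrogen and the ethoxy group, whose oxygen is bonded directly to it, while C1 carries two methyl groups and no hydrogen. In `[CH:9]#[N+:2][S-:4]` the reacting ends are C9 and S4, with N2 between them. C9 carries one hydrogen and is triple-bonded to N2, which bears the formal positive charge; S4 is singly bonded to N2 and bears the formal negative charge. Each molecule thus offers two reacting ends, and a ring can close in two ways.

Along the methyl-bearing carbon at carbon path, drawn as `[CH:9]#[N+:2][S-:4].CCO[CH:7]=[C:1](C)C>>CCO[C@@H:7]1[S:4][N:2]=[CH:9][C:1]1(C)C`, C9-C1 forms and S4-C7 forms. Along the methyl-bearing carbon at sulfur path, drawn as `[CH:9]#[N+:2][S-:4].CCO[CH:7]=[C:1](C)C>>CCO[C@H:7]1[CH:9]=[N:2][S:4][C:1]1(C)C`, C9-C7 forms and S4-C1 forms. On either path C1-C7 drops to a single bond and N2-C9 drops to a double bond. The two products are `CCO[C@@H]1SN=CC1(C)C` and `CCO[C@H]1C=NSC1(C)C`, and each is a five-membered ring. In the former the ethoxy-bearing ring carbon is bonded to sulfur; in the latter the ring carbon with the two methyl groups is bonded to sulfur.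

What should the structures alone say about this fork? The forecaster reasoned that the oxygen lone pair would polarise the filled orbital of the alkene toward C1. It reasoned that the two methyl groups would enrich that carbon further, which is probably mistaken, since alkyl groups tend to push π density toward the far carbon, here C7. The forecaster pictured the empty orbital of the three-atom unit as concentrated on C9. The forecaster argued that matching the largest coefficients would pair C1 with C9 and C7 with S4. That pairing should also place the sulfur on the carbon that already bears oxygen. The forecaster thought that forcing C1 onto the sulfur end would be a mismatch of orbital polarization. The forecaster expected that the methyl-bearing carbon at carbon path would have the lower barrier, and it guessed a size for the gap as well.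

What follows is electronic energy at ωB97M-V/def2-TZVP on geometries from B3LYP-D3(BJ)/def2-SVP in the gas phase wherever nothing else is named, with each barrier counted from the separated molecules. On the order of the two paths, the blind forecast that the methyl-bearing carbon at carbon path would have the lower barrier holds: the barrier in electronic energy above the separated molecules at ωB97M-V/def2-TZVP//B3LYP-D3(BJ)/def2-SVP in the gas phase on the methyl-bearing carbon at sulfur path, 15.3 kcal/mol, is higher than that on the methyl-bearing carbon at carbon path, 8.0 kcal/mol. The blind forecast of 4.0 kcal/mol for the gap by which the methyl-bearing carbon at carbon path would lie below the other, both barriers taken in electronic energy above the separated molecules at ωB97M-V/def2-TZVP//B3LYP-D3(BJ)/def2-SVP in the gas phase, came out 3.3 kcal/mol too small.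

By bond order is meant the Wiberg bond order in the IAO basis, by charge the IAO charge, at B3LYP-D3(BJ)/def2-SVP. The transition state is early in both paths. Each path has two forming bonds to follow at its transition state. C9-C1 has covered 32% of the way to its product bond order at the transition state of the methyl-bearing carbon at carbon path, and S4-C7 has covered 17% of the way to its product bond order. C9-C7 has covered 32% of the way to its product bond order at the transition state of the methyl-bearing carbon at sulfur path, and S4-C1 has covered 24% of the way to its product bond order.

The methyl-bearing carbon at carbon path is favoured over the methyl-bearing carbon at sulfur path, of the paths computed, and the barrier in electronic energy above the separated molecules at ωB97M-V/def2-TZVP//B3LYP-D3(BJ)/def2-SVP in the gas phase of the methyl-bearing carbon at sulfur path lies 7.3 kcal/mol above that of the methyl-bearing carbon at carbon path. The barrier in electronic energy above the separated molecules at B3LYP-D3(BJ)/def2-SVP in the gas phase on the methyl-bearing carbon at carbon path, 2.2 kcal/mol, is lower than that on the methyl-bearing carbon at sulfur path, 9.9 kcal/mol. For the two products, the reaction energy in electronic energy between the separate, relaxed molecules of the two sides at ωB97M-V/def2-TZVP//B3LYP-D3(BJ)/def2-SVP in the gas phase on the methyl-bearing carbon at sulfur path, -49.3 kcal/mol, is higher than that on the methyl-bearing carbon at carbon path, -52.9 kcal/mol.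

The charges at the two transition states come next, starting with the carbon end of the three-atom unit. The charge on C9 at the transition state of the methyl-bearing carbon at sulfur path, -0.07 e, is more negative than that at the transition state of the methyl-bearing carbon at carbon path, -0.04 e. On the alkene side, the methyl-bearing carbon at carbon path shows a charge of -0.03 e on C1 at the transition state of the methyl-bearing carbon at carbon path and a charge of 0.09 e on C7. The methyl-bearing carbon at sulfur path shows a charge of 0.02 e on C1 at the transition state of the methyl-bearing carbon at sulfur path and a charge of 0.03 e on C7. At the sulfur end, the charge on S4 at the transition state of the methyl-bearing carbon at carbon path, -0.12 e, is more negative than that at the transition state of the methyl-bearing carbon at sulfur path, -0.02 e. Does the charge on S4 at the transition state go along with the barrier?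

In this pair the lower barrier in electronic energy above the separated molecules at ωB97M-V/def2-TZVP//B3LYP-D3(BJ)/def2-SVP in the gas phase goes with the more negative charge on S4 at the transition state.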